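On the left, in `c1coc(/[CH:1]=[CH:3]/[CH2:6][O:2][C:8]#[N:5])c1`, a furan ring sits on C1, which also carries one hydrogen and stands in a double bond to C3. C3 carries one hydrogen and is singly bonded to the methylene carbon C6, and C6 carries the oxygen O2. O2 bears the cyano group, in which C8 is joined to N5 by a triple bond. On the right stands its isomer, `c1coc([C@H:1]([N:5]=[C:8]=[O:2])[CH:3]=[CH2:6])c1`. As drawn, from left to right, this step is a [3,3]-sigmatropic rearrangement of an allylic cyanate or thiocyanate to an isocyanate or isothiocyanate. In the product, C1 carries four different groups: the furan ring, one hydrogen, the vinyl group made up of C3 and C6, and the isocyanate nitrogen N5. It is drawn as one enantiomer. The new bond is N5-C1, between the nitrogen of the cyano group and the carbon that bears the furan ring. The bond that is gone is O2-C6, between the oxygen and the methylene carbon. C3-C1 drops to a single bond, and C6-C3 rises to a double bond, with C6 as a methylene end on the right. C8-O2 rises to a double bond, and N5-C8, triple on the left, is double on the right. Reaction energies are differences between the reactant and the product, each at its lowest located minimum; the geometries come from B3LYP-D3(BJ)/def2-SVP and stay the same at both levels; all energies are electronic energies in the gas phase. This step's reaction energy reads -22.7 kcal/mol at B3LYP-D3(BJ)/def2-SVP and -21.6 kcal/mol at ωB97M-V/def2-TZVP; that is a shift of +1.1 kcal/mol. In this class, with 378 steps counted, the median shift is +5.6 kcal/mol, with eight of ten between +2.3 kcal/mol and +8.8 kcal/mol; among those counted, this step lies under that span. For a further step of this class, the reaction energy at ωB97M-V/def2-TZVP is estimated as the one at B3LYP-D3(BJ)/def2-SVP plus 5.6 kcal/mol, allowing 3.3 kcal/mol, that span's farthest reach from its median; it is the shift's spread that the margin measures: how near either level comes to the true value is another matter. On this step: -22.7 kcal/mol plus 5.6 kcal/mol gives -17.1 kcal/mol; at ωB97M-V/def2-TZVP the calculation gives -21.6 kcal/mol; 4.5 kcal/mol apart, outside the margin.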